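How high is the barrier of this step, and from where should I count it?

Start with the drawing: `CC(C)=C1[CH:2]=[CH:9][CH:8]=[CH:7]1.N#C[C:1]#[CH:4]>>CC(C)=C1[C@@H:2]2[CH:9]=[CH:8][C@H:7]1[C:1](C#N)=[CH:4]2`. On the left stands a five-membered ring with an exocyclic isopropylidene group, and C2 and C7 are the two ring carbons bonded to the carbon that carries it. Each of them bears one hydrogen. The partner is an alkyne: C1 carries the cyano group and C4 carries a hydrogen.

The step drawn here, read from left to right, is a Diels-Alder reaction with an alkyne as the dienophile.

The bonds C2-C4 and C7-C1 form. C2-C9 drops to a single bond, and so does C8-C7. C9-C8 rises to a double bond, and C4-C1 drops to a double bond. The reacting atoms form a ring of six atoms at the transition state.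

What would one say from the structures alone? The forecaster reasoned that the cyano group should lower the barrier against a plain alkyne. It expected the isopropylidene group to make the ring a somewhat less eager diene than simple cyclopentadiene. An alkyne should also give a stiffer transition state than a comparable alkene, and that should take back part of the cyano group's gain. The forecaster reasoned that trading two pi bonds for two sigma bonds would release a lot of energy. It expected the bicyclic cage and the lost cross-conjugation to trim that gain.

Now to the numbers. For all that follows, unless something else is named, an energy here is an electronic energy at ωB97M-V/def2-TZVP on geometries from B3LYP-D3(BJ)/def2-SVP in the gas phase and a barrier is counted from the separated molecules. With that settled, the calculation finds a 19.7 kcal/mol barrier at ωB97M-V/def2-TZVP//B3LYP-D3(BJ)/def2-SVP in the gas phase, in electronic energy, above the separated molecules. The blind forecast of 19.0 kcal/mol for the barrier in electronic energy above the separated molecules at ωB97M-V/def2-TZVP//B3LYP-D3(BJ)/def2-SVP in the gas phase came out 0.7 kcal/mol too low, which counts as a hit.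

Your second question comes next. The reactant end of the path holds a complex of the two partners, and that minimum is a starting point of its own. Counted from there, the step has a 25.3 kcal/mol barrier at ωB97M-V/def2-TZVP//B3LYP-D3(BJ)/def2-SVP in the gas phase, in electronic energy, above the complex of the two partners. The distance between the two zeros can be read at the level of the geometries as well. Counted from the complex of the two partners the barrier in electronic energy at B3LYP-D3(BJ)/def2-SVP in the gas phase is 7.1 kcal/mol higher than counted from the separated molecules. Keep basis-set superposition in mind: with a double-zeta basis, partners that sit close use each other's basis functions, so the complex and the saddle point both come out a few kcal/mol too low relative to the separated molecules.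

Now keep the structures and change the method. Level after level on the same structures (the saddle point and the minima on both sides, from B3LYP-D3(BJ)/def2-SVP), the barrier in electronic energy above the separated molecules in the gas phase reads 12.9 kcal/mol at B3LYP-D3(BJ)/def2-SVP, 11.4 kcal/mol at B3LYP-D3(BJ)/6-31G(d), 15.5 kcal/mol at B3LYP-D3(BJ)/def2-TZVP, 18.5 kcal/mol at M06-2X/6-311+G(d,p) and 19.7 kcal/mol at ωB97M-V/def2-TZVP. Take the shifts in turn. Set against B3LYP-D3(BJ)/def2-SVP, B3LYP-D3(BJ)/6-31G(d)//B3LYP-D3(BJ)/def2-SVP lowers the barrier, counted from the separated molecules, by 1.5 kcal/mol; both barriers are in electronic energy in the gas phase. Next, set against B3LYP-D3(BJ)/def2-SVP, B3LYP-D3(BJ)/def2-TZVP//B3LYP-D3(BJ)/def2-SVP raises the barrier, counted from the separated molecules, by 2.6 kcal/mol; both barriers are in electronic energy in the gas phase. And finally, set against B3LYP-D3(BJ)/def2-SVP, M06-2X/6-311+G(d,p)//B3LYP-D3(BJ)/def2-SVP raises the barrier, counted from the separated molecules, by 5.6 kcal/mol; both barriers are in electronic energy in the gas phase.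

Where does the step lead? The path ends with a reaction energy of -26.6 kcal/mol at ωB97M-V/def2-TZVP//B3LYP-D3(BJ)/def2-SVP in the gas phase, in electronic energy, between the minima at the two ends of the path. The geometry's own level gives a reaction energy of -21.2 kcal/mol at B3LYP-D3(BJ)/def2-SVP in the gas phase, in electronic energy, between the minima at the two ends of the path. The calculation also has a reaction energy of -32.2 kcal/mol at ωB97M-V/def2-TZVP//B3LYP-D3(BJ)/def2-SVP in the gas phase, in electronic energy, between the separate, relaxed molecules of the two sides. The blind forecast of -26.0 kcal/mol for the reaction energy in electronic energy between the separate, relaxed molecules of the two sides at ωB97M-V/def2-TZVP//B3LYP-D3(BJ)/def2-SVP in the gas phase came out 6.2 kcal/mol too high.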